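Before I look at any energy, I look at the drawing. The starting material is `C[C@:6]1(C=O)[CH2:3][CH:9]=[N:7]1`, a ring of four atoms: three carbons and one nitrogen. C6 carries a methyl group and an aldehyde group, and it is bonded to N7 and to C3. Next door, C3 is a plain methylene. C9 carries one hydrogen and is double-bonded to N7.

The other side of the arrow is `C/[C:6](C=O)=[N:7]/[CH:9]=[CH2:3]`, an open chain that runs from C3 through C9 and N7 to C6. The methyl group and the aldehyde group stay on C6 on both sides. Comparing the two drawings, C3-C6 breaks. N7-C6 rises to a double bond, C3-C9 rises to a double bond, and C9-N7 drops to a single bond.

As drawn, from left to right, this step is a four-electron ring opening of a 1-azetine.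

How high is the climb to the saddle point? How much does that figure depend on the kind of energy quoted, and on the method behind it? And where does the step end up?

What follows is electronic energy at ωB97M-V/def2-TZVP on geometries from B3LYP-D3(BJ)/def2-SVP in the gas phase, with each barrier counted from the reactant at its lowest located minimum, wherever nothing else is named. On that footing, the step has a barrier that comes to 25.8 kcal/mol in electronic energy above the reactant at its lowest located minimum at ωB97M-V/def2-TZVP//B3LYP-D3(BJ)/def2-SVP in the gas phase.

One saddle point can be quoted in several ways, so I go through them in turn. Zero-point energy comes next, and with it the step shows a barrier that comes to 24.6 kcal/mol in electronic energy with zero-point energy above the reactant at its lowest located minimum at ωB97M-V/def2-TZVP//B3LYP-D3(BJ)/def2-SVP in the gas phase. As enthalpy, the calculation has a barrier that comes to 24.5 kcal/mol in enthalpy above the reactant at its lowest located minimum at ωB97M-V/def2-TZVP//B3LYP-D3(BJ)/def2-SVP in the gas phase.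

For the rate of a step, what counts is the work of reaching the saddle point from the reactant at a fixed temperature and pressure, thermal motion included.

Here the step has a barrier that comes to 24.8 kcal/mol in free energy (harmonic, 1 atm) above the reactant at its lowest located minimum at ωB97M-V/def2-TZVP//B3LYP-D3(BJ)/def2-SVP in the gas phase. At the other standard state, it has a barrier that comes to 24.8 kcal/mol in free energy (harmonic, 1 M) above the reactant at its lowest located minimum at ωB97M-V/def2-TZVP//B3LYP-D3(BJ)/def2-SVP in the gas phase. Handling the low modes after Grimme yields a barrier that comes to 24.7 kcal/mol in free energy (low modes after Grimme, 1 atm) above the reactant at its lowest located minimum at ωB97M-V/def2-TZVP//B3LYP-D3(BJ)/def2-SVP in the gas phase. Its counterpart at the other standard state is a barrier that comes to 24.7 kcal/mol in free energy (low modes after Grimme, 1 M) above the reactant at its lowest located minimum at ωB97M-V/def2-TZVP//B3LYP-D3(BJ)/def2-SVP in the gas phase.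

The method that made the geometries can be asked the same question. Going from electronic energy to electronic energy with zero-point energy at B3LYP-D3(BJ)/def2-SVP in the gas phase lowers the barrier, counted from the reactant at its lowest located minimum, by 1.2 kcal/mol. For enthalpy, going from electronic energy to enthalpy at B3LYP-D3(BJ)/def2-SVP in the gas phase lowers the barrier, counted from the reactant at its lowest located minimum, by 1.3 kcal/mol. For the harmonic free energy, going from electronic energy to free energy (harmonic, 1 atm) at B3LYP-D3(BJ)/def2-SVP in the gas phase moves the barrier, counted from the reactant at its lowest located minimum, by 1.0 kcal/mol: the two values count as about the same. With the low modes after Grimme, going from electronic energy to free energy (low modes after Grimme, 1 atm) at B3LYP-D3(BJ)/def2-SVP in the gas phase lowers the barrier, counted from the reactant at its lowest located minimum, by 1.1 kcal/mol.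

What happens when only the method behind the energy is swapped? Keeping the structures of the saddle point and of the minima on both sides as B3LYP-D3(BJ)/def2-SVP gave them, the barrier in electronic energy above the reactant at its lowest located minimum in the gas phase is 21.7 kcal/mol at B3LYP-D3(BJ)/def2-SVP, 26.6 kcal/mol at M06-2X/6-31G(d), 25.4 kcal/mol at M06-2X/def2-TZVP, 26.1 kcal/mol at ωB97X-D/def2-TZVP and 25.8 kcal/mol at ωB97M-V/def2-TZVP.

Each of the other methods can also be set beside the one that made the geometries. Going from B3LYP-D3(BJ)/def2-SVP to M06-2X/6-31G(d)//B3LYP-D3(BJ)/def2-SVP, in electronic energy in the gas phase, raises the barrier, counted from the reactant at its lowest located minimum, by 4.9 kcal/mol. Likewise, going from B3LYP-D3(BJ)/def2-SVP to M06-2X/def2-TZVP//B3LYP-D3(BJ)/def2-SVP, in electronic energy in the gas phase, raises the barrier, counted from the reactant at its lowest located minimum, by 3.7 kcal/mol. And going from B3LYP-D3(BJ)/def2-SVP to ωB97X-D/def2-TZVP//B3LYP-D3(BJ)/def2-SVP, in electronic energy in the gas phase, raises the barrier, counted from the reactant at its lowest located minimum, by 4.4 kcal/mol.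

That leaves the open chain at the end of the path. The step has a reaction energy that comes to -8.5 kcal/mol in electronic energy between the minima at the two ends of the path at B3LYP-D3(BJ)/def2-SVP in the gas phase. It also has a reaction energy that comes to -2.8 kcal/mol in electronic energy between the minima at the two ends of the path at ωB97M-V/def2-TZVP//B3LYP-D3(BJ)/def2-SVP in the gas phase.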